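`CC(=O)C[C@:6]1([F:5])[N:7]=[N:2]1`

C6 is the carbon at which everything happens. It carries the fluorine F5 and a methylene group, and that methylene group leads on to a ketone carbonyl that ends in a methyl group. The two remaining bonds of C6 go to N7 and N2, and these two nitrogens are joined to each other by a double bond, so C6, N7 and N2 close a three-membered ring. That makes four bonds at C6, two of them inside the ring and two outside it. The ketone carbonyl stands one carbon away from C6, and the drawing leaves it untouched. The step as drawn is `CC(=O)C[C@:6]1([F:5])[N:7]=[N:2]1>>CC(=O)C[C:6][F:5].[N:7]#[N:2]`.

As drawn, from left to right, this step is a loss of dinitrogen from a diazirine to a carbene.

Read from left to right, the drawing breaks C6-N7 and C6-N2, the two bonds that tie the nitrogens to carbon. N7 and N2 leave as a molecule of their own, `N#N`, joined by a triple bond. C6 keeps F5 and the methylene group in `CC(=O)C[C]F`, where it has two bonds left. The methyl group, the carbonyl and the methylene group stand the same on both sides of the arrow. What the drawing leaves open is the energy along the way and the place of the transition state.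

Throughout, the charges are IAO charges and the bond orders are of Wiberg's kind, in the IAO basis. Unless the sentence names something else, read every energy as electronic energy at B3LYP-D3(BJ)/def2-SVP in the gas phase and every barrier as measured from the minimum at the reactant end of the path.

Take C6 with its two ring nitrogens N7 and N2: 25% of the way along the stretch of the path in which the bonds change, the electronic energy at B3LYP-D3(BJ)/def2-SVP in the gas phase lies 36.2 kcal/mol above the minimum at the reactant end of the path; C6-N7 measures 1.94 Å (bond order 0.63), C6-N2 measures 1.66 Å (0.76).

Where does the transition state lie? The transition state lies at 32% of the stretch of the path in which the bonds change.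

How high does it stand? The calculation gives a 37.1 kcal/mol barrier above the minimum at the reactant end of the path, in electronic energy at B3LYP-D3(BJ)/def2-SVP in the gas phase. Beside that barrier stands a 37.4 kcal/mol barrier above the minimum at the reactant end of the path, in electronic energy at ωB97M-V/def2-TZVP//B3LYP-D3(BJ)/def2-SVP in the gas phase.

Does this transition state count as early or late? Early or late is judged here by the bond orders: on average the two breaking bonds have come 39% of their way at the transition state (early under 40%, late over 60%), which makes it early; the place on the way, in per cent of the stretch, is a second measure.

Along the path the bonds change in one stage. Then take C6 with N7 and N2 once again: 76% of the way along the stretch of the path in which the bonds change, the electronic energy at B3LYP-D3(BJ)/def2-SVP in the gas phase lies 23.4 kcal/mol above the minimum at the reactant end of the path; C6-N7 measures 2.53 Å (bond order 0.10), C6-N2 measures 2.27 Å (0.14).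

The path goes on beyond the point at 76% of that stretch: the energy there is still 12.0 kcal/mol above the minimum at the product end of the path. For the step as drawn, the calculation finds a reaction energy that comes to 11.4 kcal/mol between the minima at the two ends of the path, in electronic energy at B3LYP-D3(BJ)/def2-SVP in the gas phase. This step's reaction energy is better taken from ωB97M-V/def2-TZVP, which on the same geometries gives +5.6 kcal/mol.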